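A fluorinated benzene ring sits next to the reacting atoms on each side of the reaction as drawn: `Fc1c(F)c(F)c([N:7]=[N+:8]=[N-:6])c(F)c1F.Fc1cc(F)cc([C:5]#[N:1])c1>>Fc1cc(F)cc(-[c:5]2[n:7](-c3c(F)c(F)c(F)c(F)c3F)[n:8][n:6][n:1]2)c1`

As drawn, from left to right, this step is a 1,3-dipolar cycloaddition of an organic azide to a cyano group.

What is the azide? It is `[N-:6]=[N+:8]=[N:7]c1c(F)c(F)c(F)c(F)c1F`, pentafluorophenyl azide: a benzene ring with fluorine on five carbons and the azide chain on the sixth. N7 is bonded to the ring, N8 is the central atom with the formal positive charge, and N6 is the terminal atom with the formal negative charge. Both ring carbons flanking the carbon that bears N7 carry fluorine.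

What is the nitrile? It is `[N:1]#[C:5]c1cc(F)cc(F)c1`, a benzonitrile with fluorine on both meta carbons and hydrogen on both ortho carbons. The cyano carbon C5 is bonded to the ring and joined to N1 by a triple bond. N1 carries no other group.

Which bonds are new? Two bonds form. N7-C5 joins the ring-bearing end of the azide to the cyano carbon, and N6-N1 joins the terminal azide nitrogen to the cyano nitrogen.

What is new in the product? It is `Fc1cc(F)cc(-[c:5]2[n:1][n:6][n:8][n:7]2-c2c(F)c(F)c(F)c(F)c2F)c1`, in which a five-membered tetrazole ring of one carbon and four nitrogens has closed. C5-N1, triple in the nitrile, is now a bond of that ring. C5 bears the difluorophenyl ring, and N7 bears the pentafluorophenyl ring.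

Barriers from the separated molecules, in electronic energy, in the gas phase, on geometries optimised at B3LYP-D3(BJ)/def2-SVP.

19.5 kcal/mol at B3LYP-D3(BJ)/def2-SVP, 23.6 kcal/mol at B3LYP-D3(BJ)/def2-TZVP: this step's barrier moves by +4.1 kcal/mol between the two.

In its class the 31 steps computed alike have a median move of +5.4 kcal/mol; eight of ten moves range from +4.5 kcal/mol to +7.5 kcal/mol: this step lies under the lower end of that span.

What carries over to a next step computed alike is the barrier at B3LYP-D3(BJ)/def2-SVP plus the class's median, with an allowance of 2.1 kcal/mol, as an estimate of the barrier at B3LYP-D3(BJ)/def2-TZVP: in eight of ten cases or more a counted step stayed within the allowance.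

If nothing is added, this step's barrier at B3LYP-D3(BJ)/def2-SVP is 4.1 kcal/mol off the one at B3LYP-D3(BJ)/def2-TZVP; the sum comes to 24.9 kcal/mol with the median, 1.3 kcal/mol away: within the allowance; the allowance is the longer of the span's two sides from the median, so a step beyond the end nearer the median can still lie within the allowance.

This step is not among the 31 steps counted.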